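I start with the drawn structure, `Fc1ccc([C:9]([CH2:2][CH2:7][CH:3]=[CH2:1])=[CH2:6])cc1`. C9 carries the fluorophenyl ring, the methylene C6 by a double bond, and the methylene C2 by a single bond. C2 is tied to C7, C7 to C3, and C3 ends in the double bond to C1. So I have two alkene ends, C6 and C1, joined by a chain of saturated carbons.

Now the product, `Fc1ccc([C:9](=[CH2:2])[CH2:6][CH2:1][CH:3]=[CH2:7])cc1`. C1-C6 forms. C7-C2 breaks. C3-C7 rises to a double bond, and C2-C9 rises to a double bond. C1-C3 drops to a single bond, and C9-C6 drops to a single bond. Without labels the product is `C=CCCC(=C)c1ccc(F)cc1`, the same molecule as the starting one. Only the labels tell the two sides apart.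

At the saddle point the reacting atoms C1, C3, C7, C2, C9 and C6 form a ring of six atoms, in a chair shape.

I need the convention before any energy: the level is B3LYP-D3(BJ)/def2-SVP in the gas phase and the energies are given in electronic energy, unless something else is named; a barrier is counted from the reactant at its lowest located minimum. The saddle point and the minima on both sides were optimised there. The other levels are single points on those geometries.

My questions are these. What does a change of level do to the barrier of this one step? By how much? And what is the barrier itself at each level?

I take the shifts before the barriers, staying with the small basis set to begin. In the calculation, going from B3LYP-D3(BJ)/def2-SVP to B3LYP/def2-SVP//B3LYP-D3(BJ)/def2-SVP, in electronic energy in the gas phase, raises the barrier, counted from the reactant at its lowest located minimum, by 1.1 kcal/mol.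

Then the other level. Here, going from B3LYP-D3(BJ)/def2-SVP to ωB97X-D/def2-TZVP//B3LYP-D3(BJ)/def2-SVP, in electronic energy in the gas phase, raises the barrier, counted from the reactant at its lowest located minimum, by 5.1 kcal/mol.

Now the barriers themselves, in the same order of levels. As computed, on the geometries optimised at B3LYP-D3(BJ)/def2-SVP, the saddle point's and those of the minima on both sides, the barrier in electronic energy above the reactant at its lowest located minimum in the gas phase comes to 30.2 kcal/mol at B3LYP-D3(BJ)/def2-SVP, 31.3 kcal/mol at B3LYP/def2-SVP and 35.4 kcal/mol at ωB97X-D/def2-TZVP.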